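Notes on this sulfone ring, groups first: `COC[C:2]1=[CH:4][C@@H:3](C)[S:1](=O)(=O)[CH2:9]1`. S1 carries two oxygens and is bonded to two ring carbons, C3 and C9. C3 is a stereocentre bearing a methyl group and one hydrogen. C9 is a plain methylene. The ring double bond joins C2 and C4: C4 has one hydrogen, and C2 carries the methoxymethyl group. Going round the ring gives S1, C3, C4, C2 and C9, five atoms, with sulfur as the one heteroatom. Every atom is drawn neutral.

The product side is `COC[C:2](/[CH:4]=[CH:3]\C)=[CH2:9]` plus `O=[S:1]=O`. Sulfur leaves with both of its oxygens, and the four ring carbons stay behind as an open chain. Two bonds break: C3-S1 breaks and C9-S1 breaks. No bond forms between atoms that were apart in the ring. The rest is a reshuffling of bond orders along the carbons: C3-C4 rises to a double bond, C2-C9 rises to a double bond, and C4-C2 drops to a single bond. C2 and C4 each have one double bond on both sides of the arrow, but each has a new partner in it. The chain C9, C2, C4, C3 is a diene, ending in a methylene at C9 and in the methyl-bearing carbon C3. The methyl group and C2 are drawn cis across the C3-C4 double bond, and C3 is no longer a stereocentre. No hydrogen moves: C3 and C4 keep one each and C9 keeps two. The methoxymethyl group hangs on C2 through its own methylene, and none of its bonds change. The sulfur-oxygen bonds are drawn double on both sides. How high is the pass for this step?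

No structure was relaxed in a solvent: each number there rests on single points at the gas-phase geometries and is set against the gas phase; energies are electronic, at B3LYP-D3(BJ)/def2-SVP, the barrier counted from the minimum at the reactant end of the path; 0.5 kcal/mol or less counts as about the same. The calculation finds for this step a barrier of 20.5 kcal/mol in the gas phase. The conductor-like model raises the barrier by 2.2 kcal/mol in acetonitrile and raises it by 1.3 kcal/mol in toluene. SMD raises the barrier by 2.2 kcal/mol in acetonitrile and raises it by 1.2 kcal/mol in toluene. Which of the two continuum models is used, the conductor-like one or SMD, moves the barrier by no more than 0.5 kcal/mol for either solvent. By charge is meant the IAO charge. The labelled atoms as drawn are S1 and the four ring carbons C2, C3, C4 and C9, and at them C3-S1 breaks, C9-S1 breaks, C3-C4 rises to a double bond, C2-C9 rises to a double bond and C4-C2 drops to a single bond. The labelled atoms bear 0.67 e less charge, whatever its sign, at the transition state than at the reactant end of the path. Of every 100 steps computed alike whose labelled atoms bear over 0.10 e less charge, signs aside, at the transition state, acetonitrile in the conductor-like model lowers the barrier in 31, leaves it about the same in 36 and raises it in 33: this step is one of the 33 with the higher barrier; in SMD acetonitrile raises this step's barrier. On the same geometries the more reliable ωB97M-V/def2-TZVP gives this step a gas-phase barrier of 36.5 kcal/mol.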